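`CCOC(=O)[C:2]1=[C:5](C)[CH2:8][N:7]=[N:1][CH2:3]1>>CCOC(=O)[C:2]([C:5](C)=[CH2:8])=[CH2:3].[N:7]#[N:1]`

`COC(=O)C[C:2]1=[C:5](C)[CH2:8][N:7]=[N:1][CH2:3]1>>COC(=O)C[C:2]([C:5](C)=[CH2:8])=[CH2:3].[N:7]#[N:1]`

Each of the two reactions drawn here, read from left to right, is a retro-Diels-Alder loss of dinitrogen from a 3,6-dihydropyridazine to a diene.

The two structures differ in the group on C2 alone: the ethoxycarbonyl member carries an ethoxycarbonyl group there, its carbonyl carbon bonded directly to the ring, and the (methoxycarbonyl)methyl member carries a (methoxycarbonyl)methyl group, in which a methylene stands between the ring and the ester carbonyl. Everything else in the drawing is common to both. Each reactant is a six-membered ring of four carbons and two nitrogens. Going round it, the atoms run C2, C5, C8, N7, N1, C3, with a double bond between C2 and C5, a second between N7 and N1, and a methyl group on C5. In both reactions C8-N7 and C3-N1 break, and no bond forms between atoms that were apart. C2-C3 and C8-C5 each rise to a double bond, C5-C2 drops to a single bond, and N1-N7 becomes the triple bond of dinitrogen. C2 neither loses a neighbour nor gains one; it stands next to C3, an atom that loses its bond to N1. The products of each reaction are dinitrogen and an open-chain diene with methylene ends at C3 and C8, the methyl group on C5 and the varied group on C2.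

The energies at both levels rest on the geometries optimised at B3LYP-D3(BJ)/def2-SVP; for either member a barrier is the height above the reactant at its lowest located minimum; all barriers here are electronic energies in the gas phase; a gap is called only where it is larger than 1.0 kcal/mol.

At B3LYP-D3(BJ)/def2-SVP one finds a barrier of 11.1 kcal/mol for the ethoxycarbonyl member and of 12.1 kcal/mol for the (methoxycarbonyl)methyl member, a gap of 1.0 kcal/mol: too close to call.

For the ethoxycarbonyl member the barrier at ωB97M-V/def2-TZVP is 14.2 kcal/mol, for the (methoxycarbonyl)methyl member it is 15.3 kcal/mol: the ethoxycarbonyl member has the lower one, by 1.1 kcal/mol.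

Going from B3LYP-D3(BJ)/def2-SVP to ωB97M-V/def2-TZVP, the barrier of the ethoxycarbonyl member moves by +3.1 kcal/mol, that of the (methoxycarbonyl)methyl member by +3.2 kcal/mol; the (methoxycarbonyl)methyl member's barrier less the ethoxycarbonyl member's makes a gap of +1.0 kcal/mol before the change and of +1.1 kcal/mol after, a move of 0.1 kcal/mol.

Across 315 counted pairs of 253 reactions in this class, a barrier's move has a median size of 3.4 kcal/mol, a gap's move one of 0.4 kcal/mol, and eight of ten gaps move by no more than 0.8 kcal/mol; 144 of the pairs have a gap that is called at B3LYP-D3(BJ)/def2-SVP: at ωB97M-V/def2-TZVP the order is kept in 120 of these, turned round in none and too close to call in 24; this pair is among those counted.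

Should a further pair of this class come up, the estimate of the gap at ωB97M-V/def2-TZVP is the gap at B3LYP-D3(BJ)/def2-SVP, to within 0.8 kcal/mol in eight cases of ten; a barrier by itself moves by 3.4 kcal/mol in the median, at least twice as far as a gap (0.4 kcal/mol); what is counted is how the change of level carries through a pair, not the error of either level.

Worked on this pair: a move of 0.1 kcal/mol, within the 0.8 kcal/mol that eight of ten keep; and an order that cannot be called at B3LYP-D3(BJ)/def2-SVP is called at ωB97M-V/def2-TZVP: the lower barrier is the ethoxycarbonyl member's.

How often such an estimate holds was counted on some computed cases of the class; for further cases it may hold less often.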